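Two bonds to make in `CCC[c:6]1[n:4][n:10][cH:3][n:11][n:9]1.C[C:8]#[CH:1]>>CCC[C@:6]12[N:4]=[N:10][C@H:3]([N:11]=[N:9]1)[CH:1]=[C:8]2C`: C6-C8 and C3-C1. As drawn, from left to right, this step is a Diels-Alder reaction of an azine with an alkyne. The azine is a six-membered ring of two carbons and four nitrogens, running C6, N4, N10, C3, N11, N9, with the two carbons opposite each other. C6 carries the propyl group and C3 carries a hydrogen. The alkyne is propyne: C8 carries the methyl group, C1 carries a hydrogen, and C8-C1 is the triple bond. The new bonds join the propyl-bearing carbon to the methyl-bearing carbon and the two hydrogen-bearing carbons to each other. Nothing breaks outright, but the bonding around the azine ring is redrawn: C6-N4, C6-N9, N10-C3 and N11-C3 drop to single bonds, N4-N10 and N9-N11 each rise to a double bond, and C8-C1 is a double bond in the product. The product is bicyclic, with C6 and C3 as bridgeheads joined through three two-atom bridges. C6 now bears the propyl group, N4, N9 and C8; C3 bears its hydrogen, N10, N11 and C1. Both barriers are electronic energies in the gas phase, counted from the separated molecules, on geometries from B3LYP-D3(BJ)/def2-SVP. At B3LYP-D3(BJ)/def2-SVP this step's barrier is 14.8 kcal/mol, at B3LYP-D3(BJ)/def2-TZVP 17.6 kcal/mol: a move by +2.8 kcal/mol. The moves of 182 steps computed alike in its class have the median +3.0 kcal/mol; eight of ten of those steps lie between +2.5 kcal/mol and +4.0 kcal/mol: this step lies inside that span. The B3LYP-D3(BJ)/def2-TZVP barrier of a next step computed alike is estimated from its B3LYP-D3(BJ)/def2-SVP barrier by adding the class's median, and 1.0 kcal/mol is the allowance: no fewer than eight of ten counted steps lay within the allowance. Left as they are, this step's two barriers are 2.8 kcal/mol apart; the median puts the sum at 17.8 kcal/mol, a distance of 0.2 kcal/mol: within the allowance. The 182 steps counted include this step.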